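`C[C:3]([N+](=O)[O-])=[CH2:10].FC(F)(F)[C:9](=[O:7])[O:2][OH:6]`

Three bonds have to be made, C10-O6, C3-O6 and H6-O7, and two have to be broken, O6-H6 and O6-O2, in `C[C:3]([N+](=O)[O-])=[CH2:10].FC(F)(F)[C:9](=[O:7])[O:2][OH:6]>>C[C@:3]1([N+](=O)[O-])[CH2:10][O:6]1.FC(F)(F)[C:9]([OH:7])=[O:2]`. The step drawn here, read from left to right, is an epoxidation of an alkene by a peracid (the Prilezhaev reaction).

Take nothing on trust and check the drawing atom by atom. On the left, C3 carries a methyl group and the nitro group and is double-bonded to C10, a methylene end. In the second reactant, O6 holds H6 and is bonded to O2; O2 is bonded to C9, and C9 carries O7 as its carbonyl oxygen, along with the trifluoromethyl group. On the right, O6 is bonded to C3 and to C10, and the former H6 is bonded to O7. The first product, `C[C@:3]1([N+](=O)[O-])[CH2:10][O:6]1`, holds a three-membered ring; the second is `[O:2]=[C:9]([OH:7])C(F)(F)F`. So O6 has to part from O2 and from H6 and end up on two carbons, and H6 has to pass to O7. In the drawing, C10-C3 drops to a single bond, C9-O7 drops to a single bond, and O2-C9 rises to a double bond.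

The terms of the numbers come first: energies are given in electronic energy at B3LYP-D3(BJ)/def2-SVP in the gas phase, unless something else is named, and a barrier is counted from the complex of the two partners. Likewise, bond orders are Wiberg bond orders in the IAO basis.

Start with O6: how far is it from C10 and from C3, and what are its bonds to H6 and O2 worth? At 4% of the stretch of the path in which the bonds change the electronic energy at B3LYP-D3(BJ)/def2-SVP in the gas phase is 13.8 kcal/mol above the complex of the two partners, with C10-O6 at 2.30 Å (bond order 0.07), C3-O6 at 2.49 Å (0.05), H6-O7 at 1.76 Å (0.09), O6-H6 at 1.00 Å (0.75), O6-O2 at 1.48 Å (0.90).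

Where does the transition state lie? The transition state lies at 36% of the stretch of the path in which the bonds change, and judged by how far the bond changes have come, the transition state is early. How high is it? The calculation gives a barrier in electronic energy above the complex of the two partners at B3LYP-D3(BJ)/def2-SVP in the gas phase that comes to 23.8 kcal/mol. Beside it stands a barrier in electronic energy above the complex of the two partners at ωB97M-V/def2-TZVP//B3LYP-D3(BJ)/def2-SVP in the gas phase that comes to 31.5 kcal/mol.

Which of the two carbon-oxygen bonds has come further at that saddle point, C10-O6 or C3-O6? At the transition state, C3-O6 is less advanced than C10-O6. And O6-O2, the bond that has to break, against C10-O6? At the transition state, O6-O2 and C10-O6 are about equally far along. What about O6-O2 against O6-H6? O6-O2 is further along than O6-H6 at the transition state.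

The path has a single stage. Do C10-O6 and C3-O6 change together or one after the other? Along the path C3-O6 lags behind C10-O6. In figures, C10-O6 is half changed at 39% of the stretch of the path in which the bonds change, and C3-O6 is half changed at 65% of that stretch. And does O6-O2 wait for O6-H6? Along the path O6-O2 changes before O6-H6. In the same terms, O6-O2 is half changed at 37% of the stretch of the path in which the bonds change, and O6-H6 is half changed at 78% of that stretch. What of H6 itself: do H6-O7 and O6-H6 change together or apart? Along the path H6-O7 and O6-H6 change together.

Where does H6 stand between O6 and O7 further along, and what is left of O6-O2? At 75% of the stretch of the path in which the bonds change the electronic energy at B3LYP-D3(BJ)/def2-SVP in the gas phase is 3.7 kcal/mol above the complex of the two partners, with C10-O6 at 1.47 Å (bond order 0.89), C3-O6 at 1.82 Å (0.62), H6-O7 at 1.39 Å (0.39), O6-H6 at 1.22 Å (0.46), O6-O2 at 2.23 Å (0.08). At 75% of that stretch the path is not yet at its end: the energy there lies 57.9 kcal/mol above the minimum at the product end of the path. The step carries a -54.2 kcal/mol reaction energy in electronic energy between the minima at the two ends of the path at B3LYP-D3(BJ)/def2-SVP in the gas phase.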